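Looking at `[H]/N=[C:3](\[O:1]/[CH:8]=C\C)[NH2:6]`, the forecaster thought at once of a ring of four atoms: N6, C3, O1 and C8. Let us put that on the board. The amino nitrogen N6 sits on C3, C3 carries O1, and O1 carries the vinyl carbon C8. On the other side of the arrow we have `C/C=[CH:8]\[NH2:6]` and `N=[C:3]=[O:1]`. For that to happen the propenyl group has to move from oxygen to nitrogen. N6-C8 forms, C8-O1 breaks, C3-N6 breaks.

Now the reasoning from the structures alone. The forecaster pictured the lone pair on N6 reaching for C8 while an oxygen lone pair would fold in toward C3. It reasoned that these lone pairs would take over the work of the ring's orbitals, so that the worst of the penalty for a closed ring of this kind should be avoided. The forecaster judged that such a ring would still be costly to reach. It thought that C8 would be a reluctant partner for the nitrogen, and that the methyl group at the far end of the alkene should make it a little more reluctant. From these points the forecaster expected a climb that would be demanding yet reachable. Because several bonds change at once, the forecaster reasoned that the saddle point should be balanced between the two ends. It expected the oxygen bond to C8 to be clearly stretched, and it expected the nitrogen bond to C8 to be still somewhat the longer of the two.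

Let us go to the optimised structures, geometry before energy. We start with the bond that has to close. In the enamine we find N6-C8 at 1.39 Å at the product end of the path, and the saddle point has N6-C8 at 1.81 Å at the transition state. The forecast of 2.00 Å for N6-C8 came out 0.19 Å too long. Next the bond that C8 gives up. The starting isourea shows C8-O1 at 1.38 Å at the reactant end of the path, and on top of the pass we read C8-O1 at 1.80 Å at the transition state. On this second distance, the forecast of 1.90 Å for C8-O1 came out 0.10 Å too long, which counts as a hit. The remaining ring bond goes from C3-N6 at 1.38 Å at the reactant end of the path to C3-N6 at 1.47 Å at the transition state.

How far has each bond come? A word on definitions: the bond orders are of Wiberg's kind, in the IAO basis and the charges are IAO charges, at B3LYP-D3(BJ)/def2-SVP. At C8, N6-C8 has made 48% of its change in bond order at the transition state, and C8-O1 has made 51% of its change in bond order. For the bond between the two fragments, C3-N6 has made 22% of its change in bond order. Over the set, the three forming and breaking bonds have made 40% of their change in bond order on average. The motion across the pass belongs to a single imaginary frequency of 697i cm-1; of the stretching of the three forming and breaking bonds in the imaginary mode, N6-C8 makes up 51%, and of the stretching of the three forming and breaking bonds in the imaginary mode, C3-N6 makes up 3%. As to where the saddle point lies between its two ends, the blind forecast that the transition state would be central holds: the saddle point is central.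

That leaves the height of the pass, and we need a convention for it: barriers are counted from the minimum at the reactant end of the path; unless something else is named they are given in electronic energy, in the gas phase, at ωB97M-V/def2-TZVP//B3LYP-D3(BJ)/def2-SVP. Between the two minima the calculation gives a -2.5 kcal/mol reaction energy in electronic energy between the minima at the two ends of the path at ωB97M-V/def2-TZVP//B3LYP-D3(BJ)/def2-SVP in the gas phase. For the climb itself we write on the board a barrier in electronic energy above the minimum at the reactant end of the path at ωB97M-V/def2-TZVP//B3LYP-D3(BJ)/def2-SVP in the gas phase that comes to 59.0 kcal/mol. The blind forecast of 40.0 kcal/mol for the barrier in electronic energy above the minimum at the reactant end of the path at ωB97M-V/def2-TZVP//B3LYP-D3(BJ)/def2-SVP in the gas phase came out 19.0 kcal/mol too low.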